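The step is drawn as `[CH2:2]=[CH:4]CN(c1[c:9]cn([C@H]2C=C(F)C([C@H](O2)C)=O)c(=O)n1)C(c1ccccc1)=O>>[CH:4]1[CH2:2][c:9]2cn(c(=O)nc2N(C(=O)c2ccccc2)C1)[C@H]1C=C(C(=O)[C@@H](C)O1)F`. In the reactant, C9 is a ring carbon of the heterocycle that carries the unpaired electron and no hydrogen. Its neighbour on one side is a ring carbon bearing an amide nitrogen, and that nitrogen holds a benzoyl group and an allyl group. C2 is the terminal methylene of the allyl group. C4 is the inner alkene carbon, joined to the methylene on nitrogen. A ring nitrogen of the heterocycle carries an oxygen-containing ring with a fluorine, a ketone and a methyl group, and none of its atoms is a reacting atom. In kind, the step is an attack of an aryl radical on an allyl group that makes a six-membered ring. One bond forms, C2-C9, and no bond breaks. C2-C4 turns into a single bond, and in the product the unpaired electron stands on C4, inside the new ring.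

What is the length of the alkene bond in the reactant? The computation yields C2-C4 of length 1.32 Å at the path's start. How close are C2 and C9 in the transition state, and what has become of C2-C4 there? The optimised structure has a C2-C9 distance of 2.38 Å at the transition state and C2-C4 at 1.34 Å in the transition structure. The new ring of the product shows a C2-C9 length of 1.50 Å at the path's product end and C2-C4 at 1.49 Å at the path's product end.

How high is the barrier, and where does the step finish in energy? The structures and energies were obtained with OrbMol v2, which is a neural network potential. For the energies, the measure is gas-phase free energy (1 atm, 298 K, Grimme's treatment of low modes), from the minimum at the start of the path. The closure of the ring has a barrier of 4.3 kcal/mol. For the step as a whole, the calculation finds a reaction energy of -41.3 kcal/mol, between the minima at either end. The barrier belongs to a single initial conformer. The potential aims to copy ωB97M-V in def2-TZVPD.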